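The forecaster could see the drawn structures, the list of bonds that change, the level and the medium; it saw no number from the calculation. The reactant `C[C@@H:7](c1ccccn1)[C:5](=O)[CH:8]=[N+:3]=[N-:1]` carries a diazo group on C8, next to the carbonyl carbon C5. C5 is in turn joined to C7, a carbon that bears a methyl group and a pyridine ring attached next to the ring nitrogen. The products are `C[C@@H:7](c1ccccn1)[CH:8]=[C:5]=O` and `[N:3]#[N:1]`. Reading one side against the other, C8-N3 breaks, C7-C5 breaks, and C7-C8 forms, so the carbon C7 moves with its two substituents from C5 to C8 while dinitrogen leaves.

The forecaster reasoned that C7 would migrate reasonably well, since the bridging arrangement should place partial positive character on it that the ring could stabilise. It thought that the ring nitrogen would weaken this help somewhat. The forecaster judged the driving force to be strong, because a very stable dinitrogen molecule and a ketene would arise from a diazo group that it pictured as already carrying much dinitrogen character. From this it expected a barrier in the range that it thought typical of thermal decompositions of such diazo ketones. On the geometry, the forecaster assumed that loss of dinitrogen would come before the shift of the carbon skeleton. The bond from C7 to C5 should then be stretched only somewhat beyond a normal single bond at the saddle point, and the new contact from C7 to C8 should still be long. Because the migration was thought to trail the departure of dinitrogen, the forecaster concluded that the transition state would be early.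

The geometry comes before the energy. In the optimised reactant minimum the migrating carbon is held by a C7-C5 distance of 1.54 Å at the reactant end of the path, and the saddle point has a C7-C5 distance of 1.65 Å at the transition state. On this bond, the forecast of 1.68 Å for C7-C5 is 0.03 Å longer than the calculated value and counts as a hit. The contact that becomes the new bond appears as a C7-C8 distance of 2.28 Å, to be set against a C7-C8 distance of 1.52 Å at the product end of the path. The blind forecast of 2.20 Å for C7-C8 at the transition state is 0.08 Å shorter than the calculated value and counts as a hit. The leaving group starts from a C8-N3 distance of 1.31 Å at the reactant end of the path and stands at a C8-N3 distance of 2.25 Å at the transition state.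

The height of the saddle point is the next question, and it needs a convention: energies are given in free energy (harmonic, 1 M) at ωB97M-V/def2-TZVP//B3LYP-D3(BJ)/def2-SVP in the gas phase, unless something else is named, and a barrier is counted from the minimum at the reactant end of the path. The calculation finds a barrier of 30.4 kcal/mol in free energy (harmonic, 1 M) above the minimum at the reactant end of the path at ωB97M-V/def2-TZVP//B3LYP-D3(BJ)/def2-SVP in the gas phase. Held against that number, the blind forecast of 27.0 kcal/mol for the barrier in free energy (harmonic, 1 M) above the minimum at the reactant end of the path at ωB97M-V/def2-TZVP//B3LYP-D3(BJ)/def2-SVP in the gas phase lies 3.4 kcal/mol under the calculated value. The step ends with a -41.4 kcal/mol reaction energy in free energy (harmonic, 1 M) between the minima at the two ends of the path at ωB97M-V/def2-TZVP//B3LYP-D3(BJ)/def2-SVP in the gas phase.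

How far each bond has come at the saddle point is read from bond orders, and here by bond order is meant the Wiberg bond order in the IAO basis, by charge the IAO charge, at B3LYP-D3(BJ)/def2-SVP. For the leaving group, C8-N3 has covered 86% of the way to its product bond order at the transition state. For the skeleton, C7-C5 has covered 22% of the way to its product bond order, and C7-C8 has covered 18% of the way to its product bond order. Over all of them, the three forming and breaking bonds have made 42% of their change in bond order on average. As to where the saddle point lies on the path, the blind forecast that the transition state would be early does not hold: the saddle point is central.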